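`C/[CH:5]=[C:2](/N)[CH2:8][C:4](=O)O`

Question: for the shift of the carboxyl carbon C4 from C8 to C5 in `C/C=C(/N)CC(=O)O`, what did a forecast made from the structures alone say about the transition state and the barrier, and what does the calculation give?

The forecaster could see the drawn reactant and product, the list of bonds that change, the level and the medium. It could see nothing of the calculation itself: no geometry, no bond order, no energy. The labelled reaction is `C/[CH:5]=[C:2](/N)[CH2:8][C:4](=O)O>>C[C@H:5]([C:4](=O)O)[C:2](N)=[CH2:8]`. In the reactant C4 is bonded to C8, C8 to C2, and C2 carries the amino group and a double bond to C5. In the product `[CH2:8]=[C:2](N)[C@H:5](C)[C:4](=O)O` C4 stands on C5, which also bears the methyl group. C4-C5 forms and C8-C4 breaks. C8-C2 rises to a double bond, and C2-C5 drops to a single bond. The reacting atoms C4, C8, C2 and C5 make a ring of four at the saddle point.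

The forecaster reasoned that C4 would have to bridge both ends of the three-carbon unit at once. It reasoned that orbital overlap in such an arrangement would be poor, so that the barrier should be high. The forecaster thought that the amino group on C2 could take up positive charge on the three-carbon unit, and it thought that the two oxygen atoms on C4 could carry the matching negative charge. Such polarisation was expected to ease the cost of bridging, so the forecaster judged that the barrier should stay below what the bare shift would need. The forecaster argued that the two ends differ only by a methyl group, so the transition state should be central. Both partial bonds were expected to be long, and the forming bond was expected to be slightly the longer of the two.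

Now the geometry. The saddle point shows 1.74 Å for C4-C5 and 1.72 Å for C8-C4 at the transition state. For what follows, the bond orders are of Wiberg's kind, in the IAO basis and the charges are IAO charges, at B3LYP-D3(BJ)/def2-SVP on the data set's geometries. The calculation gives a bond order of 0.67 for C4-C5 at the transition state and a bond order of 0.70 for C8-C4. On how far each has come: C4-C5 has made 71% of its change in bond order, and C8-C4 has made 28% of its change in bond order. For the pair, on average the two forming and breaking bonds stand at 49% of their change in bond order. The charges there are 0.48 e on C4, -0.37 e on C8 and -0.21 e on C5.

Next the energies, for which the level is B3LYP-D3/TZVP in the gas phase and the energies are given in electronic energy, unless something else is named; a barrier is counted from the reactant as the data set optimised it on its own. Bond orders and charges are ours, at B3LYP-D3(BJ)/def2-SVP on the geometries of the RGD1 data set; the energies are that set's own, at B3LYP-D3/TZVP; the set assigned the saddle point to this reaction with a trained classifier, and it reports no path followed from it at a DFT level. The calculation gives a barrier in electronic energy at B3LYP-D3/TZVP in the gas phase (above the reactant as the data set optimised it on its own) that comes to 61.9 kcal/mol. Between the two sides it gives a -1.2 kcal/mol reaction energy in electronic energy at B3LYP-D3/TZVP in the gas phase (between the molecules of the two sides, each as the data set optimised it on its own). For the back reaction it gives a reverse barrier in electronic energy at B3LYP-D3/TZVP in the gas phase (above the product as the data set optimised it on its own) that comes to 63.1 kcal/mol.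

The verdicts, item by item. On the forming bond: the blind forecast of 2.25 Å for C4-C5 at the transition state was 0.51 Å too long. On the breaking bond: the forecast of 2.15 Å for C8-C4 was 0.43 Å too long. On the position of the saddle point: the blind forecast that the transition state would be central holds: this is a central transition state. On the barrier: the blind forecast of 39.0 kcal/mol for the barrier in electronic energy at B3LYP-D3/TZVP in the gas phase (above the reactant as the data set optimised it on its own) was 22.9 kcal/mol too low.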